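`C1COC(C[C:1](CC2OCCO2)=[O+:6][O-:2])O1`

Look at C1 in the reaction as drawn: `C1COC(C[C:1](CC2OCCO2)=[O+:6][O-:2])O1>>C1COC(C[C:1]2(CC3OCCO3)[O:2][O:6]2)O1`. The step drawn here, read from left to right, is a closure of a carbonyl oxide to a dioxirane.

What sits on C1 in the reactant? You find two methylene groups and a doubly bonded O6, and C1 carries no hydrogen. What lies beyond each methylene group? A dioxolane ring, joined through the ring carbon that stands between that ring's two oxygens. That carbon is an acetal carbon, and it bears one hydrogen. Each of these rings has five members, three carbons and two oxygens. The two arms are drawn alike, so it makes no difference which one you read. Each acetal carbon lies two bonds away from C1.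

And the oxygens? O6 is bonded to C1 and to O2, and it bears a formal positive charge. O2 is the terminal atom, bonded to O6 alone, and it bears a formal negative charge.

Now turn to the product side. What do you see there? The dioxirane is a three-membered ring of one carbon and two oxygens, and no formal charge remains anywhere in the molecule. Which bond is new? C1-O2 forms, between the carbon and the oxygen that was terminal. And which bond is gone? No bond is lost outright, but C1-O6 drops to a single bond. In the product, C1 carries four single bonds, two of them to oxygen.

The geometries come from B3LYP-D3(BJ)/def2-SVP and stay the same at both levels; electronic energies in the gas phase are used throughout; each reaction energy is taken between the reactant and the product, each at its lowest located minimum. At M06-2X/def2-TZVP this step's reaction energy is -26.3 kcal/mol; at ωB97M-V/def2-TZVP it is -25.2 kcal/mol; that is a shift of +1.1 kcal/mol. Within the class, over 32 counted steps, the same change of level shifts the reaction energy by +1.3 kcal/mol in the median, by +1.0 kcal/mol to +1.4 kcal/mol in eight of ten; among those counted, this step lies inside that span. For a further step of this class, add 1.3 kcal/mol to the value at M06-2X/def2-TZVP, and the result estimates that step's reaction energy at ωB97M-V/def2-TZVP; 0.3 kcal/mol is the margin, as far as that span reaches from the median; that margin is on the change of level alone. On this step: -26.3 kcal/mol plus 1.3 kcal/mol gives -25.0 kcal/mol; the calculation at ωB97M-V/def2-TZVP has -25.2 kcal/mol, 0.2 kcal/mol away, inside the margin; the rule aside, 1.1 kcal/mol separates the value at M06-2X/def2-TZVP from the value at ωB97M-V/def2-TZVP.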